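Let us put the two reactions side by side on the board, `OC(O)C[CH2:6][N+:1]#[C-:3]>>OC(O)C[CH2:6][C:3]#[N:1]` above and `CC(C)C[CH2:6][N+:1]#[C-:3]>>CC(C)C[CH2:6][C:3]#[N:1]` below. We read the reacting atoms off the drawing. In each reactant the methylene carbon C6 is bonded to N1, and N1 carries the terminal carbon C3. In each product C6 is bonded to C3, and N1 is the terminal atom. Between the two drawings C6-N1 breaks and C6-C3 forms, and at the saddle point the three reacting atoms make a ring of three.

What sits around them? C6 bears two hydrogens and one further methylene group, and that is common to both reactions. The change stands on the carbon beyond that methylene: two hydroxyl groups in the 2,2-dihydroxyethyl member, two methyl groups in the isobutyl member. The varied carbon is two bonds away from C6. It touches no atom that gains or loses a bond.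

What would one make of that from the structures alone? The forecaster pictured the migrating carbon as carrying a share of positive charge at the transition state. It reasoned that the two hydroxyl groups would pull electron density away through the single bonds, and that this pull would raise the barrier of the diol. The forecaster thought the two methyl groups would release a trace of density and do the opposite. The forecaster argued that a hydroxyl hydrogen could lean toward the lone pair on the terminal carbon in the reactant, and that this contact would add to the barrier of the diol. The forecaster judged that all of this should be damped by distance, and that the two barriers should lie close.

Now we need energies, and we fix the convention: unless something else is named, an energy here is an electronic energy at B3LYP-D3/TZVP in the gas phase, and a barrier is counted from the reactant as the data set optimised it on its own. The energies are the RGD1 data set's own, at B3LYP-D3/TZVP; the set assigned each saddle point to its reaction with a trained classifier and reports no path followed from any of them at a DFT level; bond orders and charges are ours, at B3LYP-D3(BJ)/def2-SVP on the data set's geometries.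

For the pair, the calculation gives this difference: the barrier in electronic energy at B3LYP-D3/TZVP in the gas phase (above the reactant as the data set optimised it on its own) of the 2,2-dihydroxyethyl member lies 1.9 kcal/mol below that of the isobutyl member. On which member stands where: the blind forecast that the isobutyl member would have the lower barrier does not hold: the barrier in electronic energy at B3LYP-D3/TZVP in the gas phase (above the reactant as the data set optimised it on its own) for the isobutyl member, 42.3 kcal/mol, is higher than that for the 2,2-dihydroxyethyl member, 40.4 kcal/mol. On the size of the gap: the blind forecast of 1.2 kcal/mol for the gap by which the isobutyl member would lie below the other, both barriers taken in electronic energy at B3LYP-D3/TZVP in the gas phase (above the reactant as the data set optimised it on its own), came out 3.1 kcal/mol too large.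

Next we look at the two saddle points themselves, and for that we need one more convention: the charges are IAO charges and the bond orders are of Wiberg's kind, in the IAO basis, at B3LYP-D3(BJ)/def2-SVP on the data set's geometries. We ask about C6-N1, about C6-C3, and about the charges on the three ring atoms, and the calculation finds that the two members are about the same in the share of its change in bond order that C6-C3 has made, the share of its change in bond order that C6-N1 has made, the charge on C3, the charge on C6 and the charge on N1, all at the transition state. On the position of the saddle point, the transition state is central in both members.

That leaves the product side of each reaction, where the calculation finds that the reaction energy in electronic energy at B3LYP-D3/TZVP in the gas phase (between the molecules of the two sides, each as the data set optimised it on its own) for the isobutyl member, -21.7 kcal/mol, and that for the 2,2-dihydroxyethyl member, -22.2 kcal/mol, are about the same.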